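Let us begin with what the forecaster had on the board and what it lacked. It had the drawn structures, the list of bonds that change, the method and the medium. It had no number from the calculation at all. The reactant is `N[N:8](N)[C:3](=[O:1])[CH:7]=[CH2:5]` and the product is `N[N:8](N)[CH2:5][CH:7]=[C:3]=[O:1]`.

We read the drawing together. N8 carries two amino groups and is bonded to the carbonyl carbon C3. C3 is bonded to C7, and C7 is double-bonded to the terminal methylene carbon C5. In the product N8 sits on C5. N8-C3 breaks. N8-C5 forms. C7-C5 drops to a single bond, and C3-C7 rises to a double bond, which leaves C3 doubly bonded to both of its neighbours. N8, C3, C7 and C5 are the reacting atoms, so they close a ring of four atoms at the transition state.

Now the reasoning of the forecaster. The forecaster pictured a shift of one atom across a three-carbon unit, with no help from solvent or from a second molecule. It reasoned that such a shift should be electronically disfavoured when it runs thermally on one face. The forecaster argued that the amide bond would be costly to break. It reasoned also that the ketene product should lie above the amide, and that both costs would add to the climb. On geometry, the forecaster held that the migrating nitrogen would stay about equally distant from both termini. It expected two stretched partial bonds of like length, with the forming one expected to be marginally the longer. The forecaster thought that the energy of the product would push the saddle point toward the product side, but it judged that the geometry of the shift would hold it in the middle.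

We turn to the calculation, geometry before energy. The saddle point it locates has 1.97 Å for N8-C5 and 1.56 Å for N8-C3 at the transition state. The calculation characterises this point by a single imaginary frequency of 598i cm-1. For the motion along that mode, N8-C5 makes up 96% of the stretching of the two forming and breaking bonds in the imaginary mode.

What about the bonding? A word on conventions: bond orders are Wiberg bond orders in the IAO basis and charges are IAO charges. The calculation finds that N8-C5 has covered 50% of the way to its product bond order at the transition state, and that N8-C3 has covered 31% of the way to its product bond order. On the pair as a whole, the two forming and breaking bonds have made 41% of their change in bond order on average.

Then the energies, and here too the convention comes in front: the level is B3LYP-D3(BJ)/def2-SVP in the gas phase and the energies are given in electronic energy, unless something else is named; a barrier is counted from the minimum at the reactant end of the path. The calculation gives a barrier of 56.1 kcal/mol in electronic energy above the minimum at the reactant end of the path at B3LYP-D3(BJ)/def2-SVP in the gas phase. For the whole step it gives a reaction energy of 20.6 kcal/mol in electronic energy between the minima at the two ends of the path at B3LYP-D3(BJ)/def2-SVP in the gas phase.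

Now we go through the guesses one at a time. On the height of the climb, the blind forecast of 58.0 kcal/mol for the barrier in electronic energy above the minimum at the reactant end of the path at B3LYP-D3(BJ)/def2-SVP in the gas phase came out 1.9 kcal/mol too high, which counts as a hit. On the new bond to the methylene carbon, the blind forecast of 2.12 Å for N8-C5 at the transition state came out 0.15 Å too long, which counts as a hit. On the amide bond, the forecast of 2.05 Å for N8-C3 came out 0.49 Å too long. The two bonds are thus less alike in length than the forecaster expected, with N8 nearer to C3 than to C5. On where the saddle point lies along the path, the blind forecast that the transition state would be central holds: the saddle point is central.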